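`CCS[C:5]([N-:7][N+:4]#[C:3]C)=[O:1]`

Start with the groups: you have a methyl group on C3, and on the carbonyl carbon C5 an ethylthio group, in `CCS[C:5]([N-:7][N+:4]#[C:3]C)=[O:1]>>CCS[c:5]1[n:7][n:4][c:3](C)[o:1]1`. As drawn, from left to right, this step is a ring closure of an N-acyl nitrile imine to a 1,3,4-oxadiazole. What is the molecule on the left? It is an open chain: C3 is triply bonded to N4, N4 carries the positive formal charge, its neighbour N7 carries the negative one, and N7 is joined to C5, whose carbonyl oxygen is O1. What stands on the right? A neutral five-membered ring with two adjacent nitrogens. Which bond is new? C3-O1 forms, and it joins the carbonyl oxygen to the carbon that bears the methyl group. Which bond is gone? None breaks. Write the ring with localised double bonds: C5-O1 drops to a single bond, N7-C5 rises to a double bond, and C3-N4, drawn triple on the left, drops to a double bond. By reaction energy is meant the difference between the reactant and the product, each at its lowest located minimum; both levels are run on one set of geometries, from B3LYP-D3(BJ)/def2-SVP; all energies are electronic energies in the gas phase. This step's reaction energy is -24.1 kcal/mol at B3LYP/def2-SVP and -25.1 kcal/mol at B3LYP-D3(BJ)/def2-SVP: the reaction energy shifts by -1.0 kcal/mol. Within the class, over 134 counted steps, the shift has its median at -0.9 kcal/mol; -1.0 kcal/mol to -0.5 kcal/mol holds eight of ten; this step, one of those counted, lies at the lower end of that span. With a further step of this class in hand, take 0.9 kcal/mol off the value at B3LYP/def2-SVP, and the result estimates that step's reaction energy at B3LYP-D3(BJ)/def2-SVP, usually to within 0.4 kcal/mol, that span's farthest reach from its median; what the margin covers is the shift's spread among the counted steps, not the error of either level. This step by the rule: -24.1 kcal/mol less 0.9 kcal/mol comes to -25.0 kcal/mol; the calculation at B3LYP-D3(BJ)/def2-SVP has -25.1 kcal/mol; the difference, 0.1 kcal/mol, is inside the margin.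

How often such an estimate holds was counted on some computed cases of the class; for further cases it may hold less often.

On the same geometries the more reliable ωB97M-V/def2-TZVP gives this step a reaction energy of -34.6 kcal/mol.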